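`C[C@@H:7]1[O:4][CH2:8][CH2:3]1`

How do the bonds of this methyl-bearing oxetane change when it splits into two molecules, and how far is the barrier of that step corrected? The structures show a methyl group on C7, next to the ring oxygen O4, and two methylene groups, C3 and C8, in `C[C@@H:7]1[O:4][CH2:8][CH2:3]1>>C[CH:7]=[O:4].[CH2:8]=[CH2:3]`. The steps of one class all share one pattern of changing bonds between the same elements; in this step a carbon-carbon bond breaks, a carbon-oxygen bond breaks, a carbon-carbon single bond becomes a double bond and a carbon-oxygen single bond becomes a double bond; the members are steps that start from one molecule, taken from two public data sets and computed anew. Membership goes by the changing bonds and by which of them share an atom, not by what else the molecule bears; the largest member has 9 non-hydrogen atoms. The reactant is a cyclic ether whose ring holds four atoms, joined in the order C7, O4, C8, C3. O4 is the one oxygen and is bonded to C7 and C8. Beside O4 and C3, C7 carries the methyl group and one hydrogen. C3 and C8 each carry two hydrogens and are bonded to each other. Two ring bonds break, C7-C3 and C8-O4, and these two share no atom. At the saddle point the reacting atoms form a ring of four atoms. C3-C8 rises to a double bond, and C7-O4 rises to a double bond. The products are two separate molecules. In acetaldehyde, O4 is a carbonyl oxygen with C7 as its one neighbour, and C7 bears the methyl group and one hydrogen. In ethene, C3 and C8 are the two methylene ends.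
The two barriers are taken from the minimum at the reactant end of the path; one level serves throughout, B3LYP-D3(BJ)/def2-SVP in the gas phase, for geometries and harmonic frequencies too; in this class one molecule passes through the saddle point. At absolute zero the vibrations still hold energy, the zero-point energy; its change up to the saddle point corrects the electronic barrier. This step's barrier is 64.6 kcal/mol in electronic energy and 60.7 kcal/mol with zero-point energy: a correction of -3.9 kcal/mol. Among 90 steps of this class the correction runs from -4.0 kcal/mol to -2.4 kcal/mol in four cases of five, with -3.1 kcal/mol as its median; the step told here lies inside that range. The rule to carry over: electronic barrier less 3.1 kcal/mol gives the barrier with zero-point energy, within 0.9 kcal/mol for at least four in five counted steps. Applied here the rule yields 61.5 kcal/mol, the calculation 60.7 kcal/mol; that leaves 0.8 kcal/mol, which is inside the margin.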